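At the reactant end of the path, every bond stands as drawn, and the drawing is the one thing to trust so far. The reactant is a four-membered ring with one double bond in it: `C[C@@H:9]1[CH2:6][C:3]([N+](=O)[O-])=[N:5]1`. Go round it atom by atom. C3 carries the nitro group and is joined to N5 by the double bond and to C6 by a single bond. C6 is a methylene. C9 is joined to C6 and to N5 and carries a methyl group and one hydrogen. It is the one stereocentre drawn. Is the ring still there on the right of the arrow? Read the step as drawn: `C[C@@H:9]1[CH2:6][C:3]([N+](=O)[O-])=[N:5]1>>C/[CH:9]=[N:5]/[C:3]([N+](=O)[O-])=[CH2:6]`. The step drawn here, read from left to right, is a four-electron ring opening of a 1-azetine. The product side, `[CH2:6]=[C:3](/[N:5]=[CH:9]/C)[N+](=O)[O-]`, is an open chain, with the methyl group still on C9 and the nitro group still on C3.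

Which bonds have to change to get from one side to the other? C6 and C9 share no bond on the right, so C6-C9 breaks. C6-C3 rises to a double bond. N5-C9 rises to a double bond. C3-N5 drops to a single bond. What the step costs, and how these four changes share out along the path, the drawing leaves open. Any number needs its footing: what follows is electronic energy at B3LYP-D3(BJ)/def2-SVP in the gas phase wherever nothing else is named, with each barrier counted from the minimum at the reactant end of the path. Any bond order needs one too: bond orders are Wiberg bond orders in the IAO basis and charges are IAO charges.

Of the four, C6-C9 is the bond that breaks, and it is the one to watch. Where on the path does the transition state lie? The transition state lies at 37% of the stretch of the path in which the bonds change. What has become of C6-C9 at that place? At 37% of the stretch of the path in which the bonds change the electronic energy at B3LYP-D3(BJ)/def2-SVP in the gas phase is 30.4 kcal/mol above the minimum at the reactant end of the path, with C6-C9 at 2.12 Å (bond order 0.56). Counted as a barrier, how high is that point? The calculation arrives at a barrier in electronic energy above the minimum at the reactant end of the path at B3LYP-D3(BJ)/def2-SVP in the gas phase that comes to 30.4 kcal/mol. Beside it stands a barrier in electronic energy above the minimum at the reactant end of the path at ωB97M-V/def2-TZVP//B3LYP-D3(BJ)/def2-SVP in the gas phase that comes to 33.4 kcal/mol.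

Is that transition state nearer one end than the other? Judged by how far the bond changes have come, the transition state is central. And where is C6-C9 caught mid-way between its two states? C6-C9 is half changed at 40% of the stretch of the path in which the bonds change. Do the four changes come in one run or in several? Along the path the bonds change in one stage.

Is C6-C9 truly gone towards the far side of the stretch? At 96% of the stretch of the path in which the bonds change the electronic energy at B3LYP-D3(BJ)/def2-SVP in the gas phase is 8.5 kcal/mol above the minimum at the reactant end of the path, with C6-C9 at 2.61 Å (bond order 0.11). The point at 96% of that stretch is not the path's end: its energy stands 18.2 kcal/mol above the minimum at the product end of the path. The step carries a -9.7 kcal/mol reaction energy in electronic energy between the minima at the two ends of the path at B3LYP-D3(BJ)/def2-SVP in the gas phase.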